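How high is the barrier of the step below, and by how much does that number differ from one level of theory to another on the same saddle point?

In the reaction as drawn, `c1coc(-[c:9]2nc[cH:6][n:3][n:8]2)c1.Fc1cccc([C:7]#[CH:1])c1>>Fc1cccc(-[c:7]2[c:9](-c3ccco3)nc[cH:6][cH:1]2)c1.[N:3]#[N:8]`, the six-membered ring of the first reactant contains three nitrogen atoms, and a furan ring stands on its C9. C9 has N8 as a ring neighbour. C6 carries a hydrogen and has N3 as a ring neighbour, and N3 and N8 are bonded to each other. In the alkyne, C7 carries the fluorophenyl group and C1 carries a hydrogen. Two bonds form, C9-C7 and C6-C1, and two break, C9-N8 and N3-C6. N3 and N8 leave as dinitrogen, and the product is a pyridine ring with the furan ring on C9 and the fluorophenyl group on the neighbouring C7.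

As drawn, from left to right, this step is a Diels-Alder reaction of a triazine or pyridazine with an alkyne in which dinitrogen leaves in the same kinetic step. From the saddle point the path followed at this level leads down to the aromatic ring and dinitrogen and passes the bicyclic adduct's geometry without stopping at a minimum.

The saddle point and the minima on both sides were optimised at B3LYP-D3(BJ)/def2-SVP, and every other level here is a single point on those geometries. How high is the saddle point at the geometry's own level? What reaction energy goes with it? And what shift does each other level bring to the barrier?

Read every energy as electronic energy at B3LYP-D3(BJ)/def2-SVP in the gas phase unless the sentence names something else, and every barrier as measured from the separated molecules. For the geometry's own level, the calculation finds a barrier of 14.1 kcal/mol at B3LYP-D3(BJ)/def2-SVP in the gas phase, in electronic energy, above the separated molecules. The whole step comes out with a reaction energy of -95.6 kcal/mol at B3LYP-D3(BJ)/def2-SVP in the gas phase, in electronic energy, between the separate, relaxed molecules of the two sides.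

The next level keeps the functional and replaces the basis set, which yields a barrier of 18.3 kcal/mol at B3LYP-D3(BJ)/def2-TZVP//B3LYP-D3(BJ)/def2-SVP in the gas phase, in electronic energy, above the separated molecules. For the whole step, this single point has a reaction energy of -94.7 kcal/mol at B3LYP-D3(BJ)/def2-TZVP//B3LYP-D3(BJ)/def2-SVP in the gas phase, in electronic energy, between the separate, relaxed molecules of the two sides. From B3LYP-D3(BJ)/def2-SVP to B3LYP-D3(BJ)/def2-TZVP//B3LYP-D3(BJ)/def2-SVP the barrier, counted from the separated molecules, rises by 4.2 kcal/mol; both barriers are in electronic energy in the gas phase.

With the original basis set kept and another functional in place, the computed value is a barrier of 19.8 kcal/mol at ωB97X-D/def2-SVP//B3LYP-D3(BJ)/def2-SVP in the gas phase, in electronic energy, above the separated molecules. The step as a whole then shows a reaction energy of -98.2 kcal/mol at ωB97X-D/def2-SVP//B3LYP-D3(BJ)/def2-SVP in the gas phase, in electronic energy, between the separate, relaxed molecules of the two sides. From B3LYP-D3(BJ)/def2-SVP to ωB97X-D/def2-SVP//B3LYP-D3(BJ)/def2-SVP the barrier, counted from the separated molecules, rises by 5.7 kcal/mol; both barriers are in electronic energy in the gas phase.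

That second functional on the second basis set brings a barrier of 24.0 kcal/mol at ωB97X-D/def2-TZVP//B3LYP-D3(BJ)/def2-SVP in the gas phase, in electronic energy, above the separated molecules. Its counterpart for the whole step is a reaction energy of -97.2 kcal/mol at ωB97X-D/def2-TZVP//B3LYP-D3(BJ)/def2-SVP in the gas phase, in electronic energy, between the separate, relaxed molecules of the two sides. From B3LYP-D3(BJ)/def2-SVP to ωB97X-D/def2-TZVP//B3LYP-D3(BJ)/def2-SVP the barrier, counted from the separated molecules, rises by 9.9 kcal/mol; both barriers are in electronic energy in the gas phase.

A third functional, on the second basis set, gives a barrier of 22.9 kcal/mol at M06-2X/def2-TZVP//B3LYP-D3(BJ)/def2-SVP in the gas phase, in electronic energy, above the separated molecules. Beside it stands a reaction energy of -96.5 kcal/mol at M06-2X/def2-TZVP//B3LYP-D3(BJ)/def2-SVP in the gas phase, in electronic energy, between the separate, relaxed molecules of the two sides. From B3LYP-D3(BJ)/def2-SVP to M06-2X/def2-TZVP//B3LYP-D3(BJ)/def2-SVP the barrier, counted from the separated molecules, rises by 8.8 kcal/mol; both barriers are in electronic energy in the gas phase.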